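`COC(=O)O[C@@H:6](C)[C:9](=O)[N:5]=[N+:2]=[N-:4]`

On C6 of the reaction as drawn, `COC(=O)O[C@@H:6](C)[C:9](=O)[N:5]=[N+:2]=[N-:4]>>COC(=O)O[C@@H:6](C)[N:5]=[C:9]=O.[N:2]#[N:4]`, sit a hydrogen, a methyl group, the carbonyl carbon C9 and the oxygen of a methyl carbonate group, whose own carbonyl carbon also bears a methoxy group. The step drawn here, read from left to right, is a Curtius rearrangement. The reactant is an acyl azide. C9 carries a doubly bonded oxygen and the azide chain, in which N5 is bound to C9, N2 stands in the middle and N4 at the end. That chain is drawn with a positive formal charge on N2 and a negative formal charge on N4. The product side holds two separate molecules, both drawn with no formal charges. One is an isocyanate, in which N5 is bound to C6 and C9 is doubly bonded to both N5 and its oxygen. The other is dinitrogen, made up of N2 and N4 alone. C6-N5 is the new bond. C6-C9 breaks, and N5-N2 breaks. C9-N5 rises to a double bond. N2-N4, drawn as a double bond in the azide, is drawn as a triple bond in dinitrogen. One set of geometries, optimised at B3LYP-D3(BJ)/def2-SVP, serves both levels; electronic energies in the gas phase are used throughout; by reaction energy is meant the difference between the separate, relaxed molecules of the two sides. This step's reaction energy is -47.9 kcal/mol at B3LYP-D3(BJ)/def2-SVP and -57.5 kcal/mol at ωB97M-V/def2-TZVP: the reaction energy shifts by -9.6 kcal/mol. Among the 224 steps counted for this class, the shift has a median of -9.1 kcal/mol, eight of ten from -9.6 kcal/mol to -8.6 kcal/mol; among those counted, this step lies at the lower end of that span. Given a further step of the class, take 9.1 kcal/mol off its reaction energy at B3LYP-D3(BJ)/def2-SVP to estimate the one at ωB97M-V/def2-TZVP, usually to within 0.5 kcal/mol, that span's farthest reach from its median; the margin is on the shift between the two levels alone, not on how accurate either level is. This step by the rule: -47.9 kcal/mol less 9.1 kcal/mol comes to -57.0 kcal/mol, where ωB97M-V/def2-TZVP gives -57.5 kcal/mol, 0.5 kcal/mol away, inside the margin.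

How often such an estimate holds was counted on some computed cases of the class; for further cases it may hold less often.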